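The groups on the reacting atoms can be read off the drawn reaction, `C[C:1]#[N+:3][O-:4].CS[C:6]1=[CH:2]C(=O)C=CC1=O>>CS[C@:6]12C(=O)C=CC(=O)[C@H:2]1[O:4][N:3]=[C:1]2C`. Partner A is `C[C:1]#[N+:3][O-:4]`, which bears C1, N3 and O4, and partner B is `CS[C:6]1=[CH:2]C(=O)C=CC1=O`, which bears C2 and C6. C1 carries a methyl group and is drawn triple-bonded to N3, which bears a formal positive charge; O4, next to N3, bears a formal negative one. Partner B is a six-membered ring with two carbonyl groups. C6 bears the sulfur of a methylthio group, C2 carries one hydrogen, and each of the two has a carbonyl carbon as its ring neighbour.

As drawn, from left to right, this step is a 1,3-dipolar cycloaddition of a nitrile oxide to an alkene.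

Which bonds have to change? C1-C6 forms and O4-C2 forms, and the product holds a new five-membered ring of C1, N3, O4, C2 and C6. C6-C2 drops to a single bond, and C1-N3 is drawn triple on the left and double on the right. With two new bonds to make, what is open is how far each has come at the saddle point, and what the climb there costs.

How long are the new bonds at that point? The optimised structure has lengths of 2.12 Å for C1-C6 and 2.14 Å for O4-C2 at the transition state. The path ends with a C1-C6 distance of 1.53 Å at the product end of the path and an O4-C2 distance of 1.44 Å.

How far has each bond come in electronic terms? Here, by bond order is meant the Wiberg bond order in the IAO basis, by charge the IAO charge, at B3LYP-D3(BJ)/def2-SVP. C1-C6 stands at 37% of its change in bond order at the transition state, and O4-C2 stands at 32% of its change in bond order. On average the two forming bonds stand at 34% of their change in bond order, and the saddle point is early. The two new bonds show a synchronicity of 0.93 at the transition state, and along the path the bonds change in one stage.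

What of the bonds next to the new ones? The same structure shows C1-N3 with a bond order of 2.06 at the transition state, C6-C2 with a bond order of 1.40 and N3-O4 with a bond order of 1.37.

Which partner gives electrons on the way up? Partner A has given up 0.06 e of charge at the transition state, and partner B has taken up 0.06 e of charge at the transition state.

How high is the barrier? For the energies, the level is ωB97M-V/def2-TZVP//B3LYP-D3(BJ)/def2-SVP in the gas phase, the energies are given in free energy (harmonic, 1 atm) and a barrier is counted from the separated molecules, unless something else is named. The calculation gives a barrier that comes to 25.0 kcal/mol in free energy (harmonic, 1 atm) above the separated molecules at ωB97M-V/def2-TZVP//B3LYP-D3(BJ)/def2-SVP in the gas phase.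

What does it cost to bend each partner into shape? The electronic distortion energy of partner B at B3LYP-D3(BJ)/def2-SVP in the gas phase, 9.3 kcal/mol, is smaller than that of partner A, 24.5 kcal/mol. Against that cost stands an electronic interaction energy of -24.9 kcal/mol between the two distorted partners at the transition state at B3LYP-D3(BJ)/def2-SVP in the gas phase. The 24.5 kcal/mol of electronic energy to distort partner A, the 9.3 kcal/mol of electronic energy to distort partner B and the electronic interaction energy of -24.9 kcal/mol between them add up to the barrier of 8.9 kcal/mol in electronic energy above the separated molecules at B3LYP-D3(BJ)/def2-SVP in the gas phase.

Where does the step end? The new ring closes with a -20.6 kcal/mol reaction energy in free energy (harmonic, 1 atm) between the separate, relaxed molecules of the two sides at ωB97M-V/def2-TZVP//B3LYP-D3(BJ)/def2-SVP in the gas phase.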